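Which bonds change when this carbene meets this ring alkene, and at which atoms?

Begin with the groups on the reacting atoms in `F[C:3]F.C[C:2]1=[CH:9]CCCC1>>C[C@@:2]12CCCC[C@@H:9]1[C:3]2(F)F`. C3 bears two fluorine atoms and has no other substituent. C2 bears a methyl group and a ring methylene. C9 bears one hydrogen and a ring methylene. As drawn, from left to right, this step is an addition of a singlet carbene to an alkene (cyclopropanation).

On the left, the carbene `F[C:3]F` is a neutral molecule of three atoms, with its carbon bonded to both fluorines. Beside it stands `C[C:2]1=[CH:9]CCCC1`, a six-membered carbon ring with one double bond, between C2 and C9; the other four ring atoms are methylene carbons. On the right, `C[C@@:2]12CCCC[C@@H:9]1[C:3]2(F)F` is one molecule with two rings: a three-membered ring of C2, C9 and C3 shares the C2-C9 bond with the six-membered ring. Two bonds form, C3-C2 and C3-C9. No bond breaks as drawn. C2-C9 drops to a single bond. In the product, C2 has four carbon neighbours: the methyl carbon, a ring methylene, C9 and C3. C9 has three carbon neighbours and its hydrogen. Both atoms are drawn with a defined configuration.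

Reaction energies are differences between the separate, relaxed molecules of the two sides; the geometries come from B3LYP-D3(BJ)/def2-SVP and stay the same at both levels; the comparison is of electronic energies in the gas phase. From B3LYP-D3(BJ)/def2-SVP to B3LYP-D3(BJ)/def2-TZVP this step's reaction energy goes from -53.5 kcal/mol to -43.8 kcal/mol: the reaction energy shifts by +9.7 kcal/mol. Over 134 counted steps of this class, the same change of level shifts the reaction energy by +9.4 kcal/mol in the median, by +8.7 kcal/mol to +10.1 kcal/mol in eight of ten; among those counted, this step lies inside that span. With a further step of this class in hand, the reaction energy at B3LYP-D3(BJ)/def2-TZVP is estimated as the one at B3LYP-D3(BJ)/def2-SVP plus 9.4 kcal/mol, usually to within 0.7 kcal/mol, as far as that span reaches from the median; that margin is on the change of level alone. For this step the rule yields -53.5 kcal/mol plus 9.4 kcal/mol, that is -44.1 kcal/mol, against -43.8 kcal/mol at B3LYP-D3(BJ)/def2-TZVP; the difference, 0.3 kcal/mol, is inside the margin.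

How often such an estimate holds was counted on some computed cases of the class; for further cases it may hold less often.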